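Bonds to make and break in `c1ccc(O/[CH:2]=[CH:8]\[O:4][CH2:5][CH:9]=[CH2:3])cc1>>c1ccc(O[C@H:2]([CH2:3][CH:9]=[CH2:5])[CH:8]=[O:4])cc1`: C2-C3 forms and O4-C5 breaks. Everything else is a shift of double bonds along one chain.

Walking through the reactant atom by atom: C2 carries the phenoxy group, through its oxygen, plus one hydrogen, and a double bond joins it to C8. C8 carries one hydrogen and is bound to O4. O4 is the ether oxygen linking C8 to the methylene carbon C5. C5 is bound to C9, and a double bond joins C9 to the terminal methylene carbon C3. That makes an open chain of six atoms, C2, C8, O4, C5, C9, C3, with a double bond at each end. The bond that breaks, O4-C5, is the middle bond of this chain. The bond that forms joins its two ends.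

Now the bookkeeping. Once O4-C5 breaks, O4 keeps one neighbour, C8. C8-O4 rises to a double bond and C2-C8 drops to a single bond. On the carbon side of the break, C5-C9 rises to a double bond and C9-C3 drops to a single bond.

The product `[CH2:5]=[CH:9][CH2:3][C@H:2]([CH:8]=[O:4])Oc1ccccc1` is an aldehyde, with C8 bearing one hydrogen and the double bond to O4. C2 is a stereocentre, with four different groups: hydrogen, the phenoxy oxygen, C8 and C3. The allyl group has moved from O4 to C2 and is attached through C3, and C5, once bound to oxygen, is the terminal methylene carbon of the new double bond. The phenoxy group stands on C2 on both sides of the arrow, and none of its bonds changes.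

At the saddle point of this step, the reacting atoms form a ring of six atoms, in a boat shape. How high does that saddle point stand?

No structure was relaxed in a solvent: each number there rests on single points at the gas-phase geometries and is set against the gas phase; energies are electronic, at B3LYP-D3(BJ)/def2-SVP, the barrier counted from the minimum at the reactant end of the path; 0.5 kcal/mol or less counts as about the same.

The calculation finds a barrier of 28.2 kcal/mol in the gas phase for this step.

The conductor-like model lowers the barrier by 1.3 kcal/mol in acetonitrile and lowers it by 0.7 kcal/mol in toluene.

SMD lowers the barrier by 1.1 kcal/mol in acetonitrile and lowers it by 0.6 kcal/mol in toluene.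

The conductor-like model and SMD lie within 0.5 kcal/mol of each other in the barrier, for each solvent.

By charge is meant the IAO charge.

The labelled atoms are the six chain atoms C2, C8, O4, C5, C9 and C3 as drawn: C2-C3 forms, O4-C5 breaks, C2-C8 drops to a single bond, C9-C3 drops to a single bond, C8-O4 rises to a double bond and C5-C9 rises to a double bond.

Signs aside, the labelled atoms bear 0.25 e more charge at the transition state than at the reactant end of the path.

In every 100 steps computed alike whose labelled atoms bear over 0.10 e more charge, signs aside, at the transition state, acetonitrile in the conductor-like model lowers the barrier in 64, raises it in 16 and leaves it about the same in 20: this step belongs to the 64 with the lower barrier; in SMD acetonitrile lowers this step's barrier.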